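Start with the drawing, and with what sits on or next to the atoms that react: `C[N+:6](=[CH2:7])[N-:1]C(=O)C(F)(F)F.C/[CH:8]=[CH:4]\CC#N>>C[N:6]1[CH2:7][C@H:4](CC#N)[C@H:8](C)[N:1]1C(=O)C(F)(F)F`. As drawn, from left to right, this step is a 1,3-dipolar cycloaddition of an azomethine imine to an alkene. The azomethine imine has a chain of three atoms: C7, N6 and N1. C7 is a methylene end, carrying two hydrogens, and it is double-bonded to N6. N6 carries a methyl group and the formal positive charge. N1 is bonded to N6, carries the formal negative charge and bears a trifluoroacetyl group, whose carbonyl carbon stands directly on N1 and whose three fluorines sit on the neighbouring carbon. In the alkene, C8 and C4 share the double bond, and each carries one hydrogen. C8 bears a methyl group. C4 bears a cyanomethyl group, in which a methylene separates the cyano group from the double bond. The methyl and cyanomethyl groups are drawn cis. Two bonds form: C7-C4 joins the methylene end to the alkene carbon with the cyanomethyl group, and N1-C8 joins the acylated nitrogen to the alkene carbon with the methyl group. C7-N6 drops to a single bond, and C4-C8 drops to a single bond. The product has a new five-membered ring made of N6, C7, C4, C8 and N1, with the two nitrogens adjacent and both formal charges gone. C4 and C8 are now stereocentres. Gas phase, electronic energies, barriers from the separated molecules; the geometries come from B3LYP-D3(BJ)/def2-SVP. This step's numbers are for its endo transition state, which lies above the exo one. At M06-2X/def2-TZVP this step's barrier is 13.5 kcal/mol, at ωB97M-V/def2-TZVP 13.0 kcal/mol: a move by -0.5 kcal/mol. The median move among 339 steps of its class computed alike is -0.7 kcal/mol; between -1.2 kcal/mol and -0.1 kcal/mol fall eight of ten moves: this step lies inside that span. The class's median added to the barrier at M06-2X/def2-TZVP estimates the barrier at ωB97M-V/def2-TZVP for a next step computed alike, 0.6 kcal/mol being the allowance: eight of ten or more of the counted steps lay inside. If nothing is added, this step's barrier at M06-2X/def2-TZVP is 0.5 kcal/mol off the one at ωB97M-V/def2-TZVP; with the median added the sum reads 12.8 kcal/mol and misses by 0.2 kcal/mol: within the allowance. This step is itself among the 339 steps counted.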